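Read off the drawing first: `C=[C:1](N)[C:2](=O)[NH:7]C(C)O>>CC(O)[N:7]=[C:2]=O.C=[CH:1]N`. The reactant `C=[C:1](N)[C:2](=O)[NH:7]C(C)O` is a secondary amide. C1 is a vinylic carbon that bears an amino group and a terminal methylene. C2 is the carbonyl carbon, bonded to C1 and to N7. N7 bears H7 and a carbon that has a methyl and a hydroxyl group on it.

Comparing the two sides gives the bookkeeping. C1-H7 forms. N7-H7 breaks, and C2-C1 breaks. N7-C2 rises to a double bond, so the nitrogen piece becomes the isocyanate `CC(O)[N:7]=[C:2]=O` and the vinyl piece becomes `C=[CH:1]N`. The reacting atoms C1, C2, N7 and H7 make a ring of four atoms at the transition state.

What would one expect without numbers? The forecaster reasoned that the four-membered ring is the costly part. It reasoned that H7 has to leave N7 in an awkward direction, and that C2-C1 has to stretch before the isocyanate bonding pays anything back. The forecaster thought the amino group and the double bond at C1 would help that carbon accept H7 as a proton, which should ease the cost somewhat, but was probably mistaken about the amino group, which in an enamine favours protonation of the far carbon, here the terminal methylene. On the geometry, the forecaster pictured the carbon-carbon cleavage as the more advanced change at the saddle point, and expected the new bond to H7 to be still long there.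

The RGD1 data set gives the saddle point and the energies: electronic energies at B3LYP-D3/TZVP in the gas phase, each side as the set optimised it, each molecule on its own. Ours, on the set's geometries, are the bond orders (Wiberg, IAO basis) and the IAO charges, at B3LYP-D3(BJ)/def2-SVP. The set assigned the saddle point to this reaction with a trained classifier, and it reports no path followed from it at a DFT level.

Now the geometry of the ring. The optimised saddle point has C1-H7 at 1.26 Å and N7-H7 at 1.59 Å and C2-C1 at 1.73 Å at the transition state. For the new bond to hydrogen, the forecast of 1.48 Å for C1-H7 came out 0.22 Å too long. The forecast of 2.08 Å for C2-C1 came out 0.35 Å too long.

How far has each bond come? In bond-order terms, N7-H7 stands at 75% of its change in bond order, and C1-H7 stands at 50% of its change in bond order. For the carbon-carbon bond, C2-C1 stands at 35% of its change in bond order. Among the two breaking bonds, at the transition state, N7-H7 is further along than C2-C1. On cleavage against hydrogen arrival, the blind forecast that C2-C1 would be further along than C1-H7 at the transition state has the numbers leaning against it: they put C1-H7 ahead, though not by enough on every measure for a firm call. The partner that tightens shows a bond order of 1.49 for N7-C2 at the transition state. As a whole, the saddle point is central.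

How high is it, then? The calculation finds a barrier of 81.5 kcal/mol above the reactant. Regarding that height, the blind forecast of 42.0 kcal/mol for the barrier came out 39.5 kcal/mol too low. The two sides compare with a reaction energy of 24.0 kcal/mol. For the way back, note a reverse barrier above the separate products that comes to 57.4 kcal/mol.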